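Look at what the drawing puts on the reacting atoms in `C[C:9](O)=[O:4].C[C:3](N)=[CH2:2]>>C[C:9]1(O)[O:4][CH2:2][C:3]1(C)N`: C9 carries a methyl group and a hydroxyl group beside its double bond to O4, and C3 carries a methyl group and an amino group beside its double bond to C2. A class here gathers steps in which the same bonds change; in this step a carbon-carbon bond forms, a carbon-oxygen bond forms, a carbon-carbon double bond becomes a single bond and a carbon-oxygen double bond becomes a single bond; its fellow members are steps that start from two molecules, from a public data set, recomputed here. Membership goes by the changing bonds and by which of them share an atom, not by what else the molecules bear; the largest member has 10 non-hydrogen atoms.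

What are the two molecules? `C[C:9](=[O:4])O` is acetic acid, with C9 as its carbonyl carbon and O4 as its carbonyl oxygen. `[CH2:2]=[C:3](C)N` is an enamine, and C2 is its methylene end, bearing only hydrogens beyond C3. Which atom meets which? C9-C3 forms, joining the carbonyl carbon to the alkene carbon that bears the amino group. O4-C2 forms, joining the carbonyl oxygen to the methylene end. C3-C2 drops to a single bond, and C9-O4 drops to a single bond. At the saddle point the reacting atoms form a ring of four atoms. What is new in the product `C[C:3]1(N)[CH2:2][O:4][C:9]1(C)O`? It is an oxetane with O4 as the ring oxygen: C9 now bears a methyl group and a hydroxyl group on the ring, and C3 bears a methyl group and an amino group.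

The geometries come from B3LYP-D3(BJ)/def2-SVP; the barriers, electronic energies in the gas phase, count from the separated molecules. This step's barrier reads 74.5 kcal/mol at B3LYP/def2-SVP and 67.8 kcal/mol at B3LYP-D3(BJ)/def2-SVP, a move by -6.7 kcal/mol. The 193 steps of its class computed alike show -5.7 kcal/mol in the median for that change, eight of ten between -7.1 kcal/mol and -4.8 kcal/mol: this step lies inside that span. Add the class's median to a barrier at B3LYP/def2-SVP: in eight of ten or more of these steps the sum lay within 1.4 kcal/mol of the barrier at B3LYP-D3(BJ)/def2-SVP; on a next step of the class allow for as much. Left as it stands, this step's 74.5 kcal/mol at B3LYP/def2-SVP lies 6.7 kcal/mol from its barrier at B3LYP-D3(BJ)/def2-SVP; with the median added the sum reads 68.8 kcal/mol and misses by 1.0 kcal/mol: within the allowance. This step belongs to the 193 steps counted.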